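`[H]/N=[C:8](\[OH:9])[CH:3]=[C:7](N)N`

Four atoms carry the whole change: C3, C7, C8 and O9. At the saddle point they form a ring of four atoms, and every bond that is made or given up lies between members of that set.

What does the reactant look like? In `[H]/N=[C:8](\[OH:9])[CH:3]=[C:7](N)N` the hydroxyl oxygen O9 sits on C8, which is also doubly bonded to an imine nitrogen. C8 is joined to C3 by a single bond, and C3 is doubly bonded to C7, the carbon that bears two amino groups.

What has to happen to reach `N=[C:8]=[CH:3][C:7](N)(N)[OH:9]`? The hydroxyl group moves from one end of the three-carbon chain to the other. C7-O9 forms and C8-O9 breaks. C7-C3 drops to a single bond, and C8-C3 rises to a double bond. C8 then holds two double bonds, one to nitrogen and one to C3, while C7 carries the two amino groups and the hydroxyl group.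

How are the energies counted? The saddle point and the two minima were optimised at B3LYP-D3(BJ)/def2-SVP, and energies are given in electronic energy at B3LYP-D3(BJ)/def2-SVP in the gas phase, unless something else is named, and a barrier is counted from the minimum at the reactant end of the path.

How high is the climb at the level of the geometry, and where does the path end? For the climb the calculation gives a barrier in electronic energy above the minimum at the reactant end of the path at B3LYP-D3(BJ)/def2-SVP in the gas phase that comes to 56.7 kcal/mol. Between the two ends it finds a 28.6 kcal/mol reaction energy in electronic energy between the minima at the two ends of the path at B3LYP-D3(BJ)/def2-SVP in the gas phase.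

What remains when the dispersion term is left out? The single points then show a barrier in electronic energy above the minimum at the reactant end of the path at B3LYP/def2-SVP//B3LYP-D3(BJ)/def2-SVP in the gas phase that comes to 57.1 kcal/mol. Beside it stands a 28.5 kcal/mol reaction energy in electronic energy between the minima at the two ends of the path at B3LYP/def2-SVP//B3LYP-D3(BJ)/def2-SVP in the gas phase. As for the difference, at B3LYP-D3(BJ)/def2-SVP, in electronic energy, the D3(BJ) dispersion term moves the barrier, counted from the minimum at the reactant end of the path, by 0.4 kcal/mol, which counts as about the same.

What does the next level in the series make of the same hydroxyl shift? Here the energies yield a barrier in electronic energy above the minimum at the reactant end of the path at M06-2X/def2-TZVP//B3LYP-D3(BJ)/def2-SVP in the gas phase that comes to 61.1 kcal/mol. The two ends are separated by a 24.7 kcal/mol reaction energy in electronic energy between the minima at the two ends of the path at M06-2X/def2-TZVP//B3LYP-D3(BJ)/def2-SVP in the gas phase. Set against the level of the geometry, going from B3LYP-D3(BJ)/def2-SVP to M06-2X/def2-TZVP//B3LYP-D3(BJ)/def2-SVP, in electronic energy in the gas phase, raises the barrier, counted from the minimum at the reactant end of the path, by 4.4 kcal/mol.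

And the remaining level? For the step it returns a barrier in electronic energy above the minimum at the reactant end of the path at ωB97M-V/def2-TZVP//B3LYP-D3(BJ)/def2-SVP in the gas phase that comes to 57.0 kcal/mol. With it comes a 24.2 kcal/mol reaction energy in electronic energy between the minima at the two ends of the path at ωB97M-V/def2-TZVP//B3LYP-D3(BJ)/def2-SVP in the gas phase. Against the starting value, going from B3LYP-D3(BJ)/def2-SVP to ωB97M-V/def2-TZVP//B3LYP-D3(BJ)/def2-SVP, in electronic energy in the gas phase, moves the barrier, counted from the minimum at the reactant end of the path, by 0.3 kcal/mol, which counts as about the same.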